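Read the groups off the drawing: the reacting ring bears one pyridine substituent and one exocyclic carbonyl oxygen, in `O=[c:5]1[o:2][n:6][c:8](-[c:1]2ccc(-c3ncco3)nc2)[o:3]1>>O=[C:5]=[O:2].c1coc(-c2cc[c:1]([N:6]=[C:8]=[O:3])cn2)n1`. The step drawn here, read from left to right, is a loss of carbon dioxide from a dioxazolone to an isocyanate (the Lossen type).

The reactant `O=[c:5]1[o:2][n:6][c:8](-[c:1]2ccc(-c3ncco3)nc2)[o:3]1` holds a five-membered ring made of C5, O2, N6, C8 and O3. Going round it, C5 is the carbonyl carbon, bonded to its exocyclic oxygen and to the ring oxygens O2 and O3. O2 links C5 to N6, N6 is joined to C8 by a carbon-nitrogen double bond, and O3 links C8 back to C5. N6 bears no substituent of its own. C8 bears the pyridine ring through C1, a pyridine carbon separated from the pyridine nitrogen by one ring carbon. The carbon opposite C1 across the pyridine ring stands next to that nitrogen and bears an oxazole ring, joined through the oxazole carbon that lies between its oxygen and its nitrogen. Neither the oxazole ring nor the pyridine nitrogen is among the reacting atoms.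

Three bonds break: C1-C8, N6-O2 and C5-O3. One bond forms: C1-N6. The pyridine carbon C1 thereby changes partner, from C8 to N6. C8-O3 rises to a double bond, and O2-C5 rises to a double bond. The carbon-nitrogen double bond between N6 and C8 stands on both sides of the arrow. Two molecules come out of the ring. In carbon dioxide, `O=[C:5]=[O:2]`, C5 bears two double bonds, one to O2 and one to the former carbonyl oxygen. In `[O:3]=[C:8]=[N:6][c:1]1ccc(-c2ncco2)nc1`, the pyridine carbon C1 now bears N6, and N6, C8 and O3 form the new isocyanate group.

B3LYP-D3(BJ)/def2-SVP, gas phase, for energies, geometries and harmonic frequencies alike; in this class one molecule passes through the saddle point, and both barriers count from the reactant at its lowest located minimum. Added here is the change in zero-point energy, the energy that a molecule's vibrations keep even at absolute zero. This reaction's barrier: 42.0 kcal/mol in electronic energy, 38.7 kcal/mol with zero-point energy; the correction is -3.3 kcal/mol. 233 reactions of the class are counted: their median correction is -3.2 kcal/mol, and four of five run from -3.3 kcal/mol to -3.0 kcal/mol. A margin of 0.2 kcal/mol around the electronic barrier less 3.2 kcal/mol took in at least four in five of these reactions: keep it for a further reaction. What the median correction gives here, 38.8 kcal/mol, misses the computed 38.7 kcal/mol by 0.1 kcal/mol: inside the margin.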